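`Cl/[CH:2]=[CH:6]/[CH:9]=[CH2:4].C1CC1[CH:8]=[O:5]`

Which bonds have to be made and broken here, and between which of the labelled atoms C2, C4, C8 and O5? Take the reaction as drawn: `Cl/[CH:2]=[CH:6]/[CH:9]=[CH2:4].C1CC1[CH:8]=[O:5]>>Cl[C@H:2]1[CH:6]=[CH:9][CH2:4][C@H:8](C2CC2)[O:5]1`. As drawn, from left to right, this step is a hetero-Diels-Alder reaction of a diene with a heterodienophile.

You have two molecules on the left. The diene `[CH2:4]=[CH:9]/[CH:6]=[CH:2]/Cl` is an open chain of four carbons, running C2, C6, C9, C4, with double bonds at C6-C2 and C4-C9. The heterodienophile `[O:5]=[CH:8]C1CC1` is an aldehyde, with C8 doubly bonded to O5. On the right stands one molecule, `Cl[C@H]1C=CC[C@H](C2CC2)O1`, a ring of six atoms: five carbons and one oxygen.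

What is new on the right? C4-C8 forms, a new bond from the methylene end of the diene to the aldehyde carbon. C2-O5 forms, a new bond from the other end of the diene to the aldehyde oxygen. And what is gone? As drawn, no two atoms part company; the losses are in bond order. C8-O5 drops to a single bond. C6-C2 drops to a single bond, and so does C4-C9. C9-C6 rises to a double bond, the one double bond of the ring.

What sits at the reacting atoms? Chlorine stands on C2, and a cyclopropyl group stands on C8. The product is drawn with a defined configuration at both of these carbons.

The geometries, the harmonic frequencies and the energies all come from one level, B3LYP-D3(BJ)/def2-SVP in the gas phase; a reaction energy here is the product side's energy less the reactant side's, taken between the separate, relaxed molecules of the two sides; throughout this class two molecules become one; each species counts as an ideal gas at 1 atm, 298.15 K. The electronic reaction energy of this step, -29.3 kcal/mol, becomes -10.2 kcal/mol in free energy: the correction amounts to +19.1 kcal/mol. The entropy term alone comes to +15.3 kcal/mol: the product is one molecule where two moved and turned freely, and that motion is now vibration; beside the entropy term stands +3.8 kcal/mol of zero-point energy and thermal enthalpy. Whatever the class, over 22,021 computed steps in which two molecules become one, the largest with 28 non-hydrogen atoms, the corrections centre on a median of +18.1 kcal/mol, with four in five between +16.1 kcal/mol and +19.7 kcal/mol; without a class to go by, the estimate is the electronic reaction energy plus 18.1 kcal/mol, give or take 2.0 kcal/mol. The margin is too narrow for some kinds of joining, though, whose correction is only about 15 kcal/mol. Among 648 counted steps of this class the median correction is +18.7 kcal/mol; +17.1 kcal/mol to +19.4 kcal/mol holds four in five; this step's own correction lies inside that range. The finer rule puts the reaction energy in free energy of a further step of the class at its electronic reaction energy plus 18.7 kcal/mol, margin 1.6 kcal/mol, that range's farthest reach from its median; the margins told here describe the correction's spread, not the reaction energy's accuracy. On this step, by the count of molecules alone, -29.3 kcal/mol plus 18.1 kcal/mol gives -11.2 kcal/mol, 1.0 kcal/mol from the computed -10.2 kcal/mol: inside the count's margin of 2.0 kcal/mol. The class's rule on this step: -29.3 kcal/mol plus 18.7 kcal/mol gives -10.6 kcal/mol, 0.4 kcal/mol from the computed -10.2 kcal/mol, inside the class's margin of 1.6 kcal/mol; the nearer estimate is the class's.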